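`[C-:6]#[O+:3].C[NH:1]/[CH:9]=N\O`

Let us start with what stands on the board. On the right-hand molecule, C9 carries one hydrogen, the nitrogen N1 and a double bond to the oxime nitrogen, and N1 carries a methyl group and its own hydrogen. The partner is carbon monoxide, with C6 joined to O3 by a triple bond. We write the whole step out: `[C-:6]#[O+:3].C[NH:1]/[CH:9]=N\O>>C[NH:1][C:6](=[O:3])/[CH:9]=N\O`. Reading across, C6 ends up between N1 and C9. The N1-C9 bond breaks, C6-C9 forms as a new bond, and N1-C6 forms as a new bond too. On the product side, C6 is drawn with a double bond to O3.

At the saddle point, N1, C6 and C9 form a three-membered ring, and C6-O3 lies outside it. The saddle point and the minima on both sides are optimised at B3LYP-D3(BJ)/def2-SVP, and every other level we name is a single point on those geometries.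

So we have three questions for the board. How high is this step at the geometry's own level? What do the other levels give on the same structures? And how far does each of them stand from the geometry's own level?

First the convention: barriers are counted from the separated molecules; unless something else is named they are given in electronic energy, in the gas phase, at B3LYP-D3(BJ)/def2-SVP. For the geometry's own level, the calculation gives a barrier in electronic energy above the separated molecules at B3LYP-D3(BJ)/def2-SVP in the gas phase that comes to 59.6 kcal/mol. Leaving the dispersion term out, we write down a barrier in electronic energy above the separated molecules at B3LYP/def2-SVP//B3LYP-D3(BJ)/def2-SVP in the gas phase that comes to 62.9 kcal/mol. Changing functional and basis set at once, we arrive at a barrier in electronic energy above the separated molecules at M06-2X/def2-TZVP//B3LYP-D3(BJ)/def2-SVP in the gas phase that comes to 68.5 kcal/mol. The final functional on our list, on that same basis set, yields a barrier in electronic energy above the separated molecules at ωB97M-V/def2-TZVP//B3LYP-D3(BJ)/def2-SVP in the gas phase that comes to 69.5 kcal/mol.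

Now for the shifts, taken in the same order. We begin with the dispersion term: at B3LYP-D3(BJ)/def2-SVP, in electronic energy, the D3(BJ) dispersion term lowers the barrier, counted from the separated molecules, by 3.4 kcal/mol. Turning to the next level on our list, going from B3LYP-D3(BJ)/def2-SVP to M06-2X/def2-TZVP//B3LYP-D3(BJ)/def2-SVP, in electronic energy in the gas phase, raises the barrier, counted from the separated molecules, by 8.9 kcal/mol. And for the final level on the board, going from B3LYP-D3(BJ)/def2-SVP to ωB97M-V/def2-TZVP//B3LYP-D3(BJ)/def2-SVP, in electronic energy in the gas phase, raises the barrier, counted from the separated molecules, by 10.0 kcal/mol.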